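`CO[C:7]([CH:8]=[CH2:1])=[CH2:6].c1ccc([CH:9]=[S:5])cc1>>CO[C:7]1=[CH:8][CH2:1][S:5][C@@H:9](c2ccccc2)[CH2:6]1`

`O=C[C:7]([CH:8]=[CH2:1])=[CH2:6].c1ccc([CH:9]=[S:5])cc1>>O=C[C:7]1=[CH:8][CH2:1][S:5][C@@H:9](c2ccccc2)[CH2:6]1`

The two reactions drawn here belong to one class: read from left to right, each is a hetero-Diels-Alder reaction of a diene with a thiocarbonyl compound.

The methoxy member and the formyl member share the partner thiobenzaldehyde and the diene chain C1, C8, C7, C6. In thiobenzaldehyde, C9 carries a phenyl group and one hydrogen and is double-bonded to S5. The diene chain has C8-C1 and C6-C7 as its double bonds, with C7-C8 as the single bond joining them, and both C1 and C6 are methylene ends. In both members, two bonds form, C6-C9 and C1-S5, and none breaks. C9-S5 drops to a single bond, C8-C1 drops to a single bond, C6-C7 drops to a single bond, and C7-C8 rises to a double bond. The one group that differs stands on C7: a methoxy group, joined through its oxygen, in the methoxy member, and a formyl group, joined through its carbon, in the formyl member. C7 is an inner carbon of the diene and forms neither new bond. It lies next to C6, which forms the bond to C9, and two bonds from C1, which forms the bond to S5. Each product is a six-membered ring of S5, C1, C8, C7, C6 and C9. In it, C9 is a stereocentre bearing the phenyl group, and C7 retains the group of its member.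

Which barrier is the lower is said only for gaps over 1.0 kcal/mol; the geometries come from the gas phase for both media; the two barriers have the same kind of zero: the separated molecules; all barriers here are electronic energies from one level, B3LYP-D3(BJ)/def2-SVP.

In the gas phase, the methoxy member has a barrier of 5.3 kcal/mol and the formyl member one of 2.7 kcal/mol; the formyl member's is the lower by 2.6 kcal/mol.

In a conductor-like polarizable continuum model of acetonitrile the calculation gives 4.9 kcal/mol for the methoxy member and 3.5 kcal/mol for the formyl member; the formyl member's is the lower by 1.4 kcal/mol.

The barriers move by -0.4 kcal/mol for the methoxy member and by +0.8 kcal/mol for the formyl member between the gas phase and the conductor-like model of acetonitrile; the gap between the two, counted as the formyl member's barrier less the methoxy member's, changes from -2.6 kcal/mol to -1.4 kcal/mol, by 1.2 kcal/mol.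

Taking the counted pairs of the class together, 80 pairs of 107 reactions, by size, the median move is 0.8 kcal/mol for a barrier and 0.4 kcal/mol for a gap, and eight gaps of ten move by 0.7 kcal/mol or less; where the gap is called in the gas phase, in 57 pairs, the order holds in the conductor-like model of acetonitrile in 55, turns in none and is too close to call in 2; the class's count takes in this pair too.

Where a further pair of the class comes in, carry the gap over from the gas phase to the conductor-like model of acetonitrile unchanged and allow 0.7 kcal/mol, which covers eight cases of ten; a single barrier is another matter: its median move, 0.8 kcal/mol, is at least twice the gap's, 0.4 kcal/mol; none of these numbers says how accurate the continuum model is.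

Worked on this pair: a move of 1.2 kcal/mol, beyond the allowance of 0.7 kcal/mol; the formyl member has the lower barrier in the gas phase and in the conductor-like model of acetonitrile alike: the order holds.

How often such an estimate holds was counted on some computed cases of the class; for further cases it may hold less often.

The members are compared by their exo transition states, and the endo ones are left out.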